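Read the two molecules as drawn. The diene `CO[c:4]1[cH:1][cH:7][cH:9]o1` is a five-membered ring with one oxygen atom; C4 carries a methoxy group, while C9, C7 and C1 each carry a hydrogen. The alkene `C/[CH:2]=[CH:3]\C#N` has a methyl group on C2 and a cyano group on C3, cis to each other.

Which bonds must change? C4-C2 forms and C9-C3 forms. C4-C1 drops to a single bond, C7-C9 drops to a single bond, and C1-C7 rises to a double bond. C2-C3 drops to a single bond. The reacting atoms make a ring of six atoms at the transition state, which is exo, and the product is the bicycle `CO[C@@]12C=C[C@@H](O1)[C@@H](C#N)[C@H]2C`.

How high should the climb be? The forecaster reasoned that the methoxy group on C4 would push electrons into the diene and that the cyano group on C3 would make the alkene a readier acceptor. Both effects were expected to bring the barrier down. The forecaster thought that the cis methyl group on C2 would push it up again somewhat. For the reaction energy, the forecaster argued that the ring would give up its cyclic stabilisation and that the bicycle would be an uneasy one, so only a limited release of energy was expected.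

A convention comes before any energy: the level is ωB97M-V/def2-TZVP//B3LYP-D3(BJ)/def2-SVP in the gas phase and the energies are given in electronic energy, unless something else is named; a barrier is counted from the separated molecules. For this saddle point the calculation finds a barrier of 22.9 kcal/mol in electronic energy above the separated molecules at ωB97M-V/def2-TZVP//B3LYP-D3(BJ)/def2-SVP in the gas phase. The blind forecast of 18.0 kcal/mol for the barrier in electronic energy above the separated molecules at ωB97M-V/def2-TZVP//B3LYP-D3(BJ)/def2-SVP in the gas phase lies 4.9 kcal/mol under the calculated value. On the energy of the whole step, the blind forecast of -14.0 kcal/mol for the reaction energy in electronic energy between the separate, relaxed molecules of the two sides at ωB97M-V/def2-TZVP//B3LYP-D3(BJ)/def2-SVP in the gas phase lies 0.8 kcal/mol over the calculated value and counts as a hit.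

What happens when the kind of energy is changed? With the vibrations in, going from electronic energy to electronic energy with zero-point energy at B3LYP-D3(BJ)/def2-SVP in the gas phase raises the barrier, counted from the separated molecules, by 1.3 kcal/mol. Next, going from electronic energy to enthalpy at B3LYP-D3(BJ)/def2-SVP in the gas phase moves the barrier, counted from the separated molecules, by 0.5 kcal/mol, which counts as about the same. The free energy is another matter: the optimised structures yield a barrier of 37.6 kcal/mol in free energy (harmonic, 1 atm) above the separated molecules at ωB97M-V/def2-TZVP//B3LYP-D3(BJ)/def2-SVP in the gas phase. Treating the low modes differently leads to a barrier of 37.9 kcal/mol in free energy (low modes after Grimme, 1 atm) above the separated molecules at ωB97M-V/def2-TZVP//B3LYP-D3(BJ)/def2-SVP in the gas phase.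

The standard state of a free energy for dissolved species is a fixed concentration of one mole per litre for each of them, in place of a fixed gas pressure. On that standard state the same saddle point has a barrier of 36.0 kcal/mol in free energy (low modes after Grimme, 1 M) above the separated molecules at ωB97M-V/def2-TZVP//B3LYP-D3(BJ)/def2-SVP in the gas phase.

What do other levels make of the same geometries? Side by side, on the geometries optimised at B3LYP-D3(BJ)/def2-SVP, the saddle point's and those of the minima on both sides, the barrier in electronic energy above the separated molecules in the gas phase comes to 19.6 kcal/mol at B3LYP-D3(BJ)/def2-SVP, 18.6 kcal/mol at B3LYP-D3(BJ)/6-31G(d), 23.8 kcal/mol at B3LYP-D3(BJ)/def2-TZVP, 23.3 kcal/mol at ωB97X-D/6-311+G(d,p) and 22.9 kcal/mol at ωB97M-V/def2-TZVP. For the basis set alone, set against B3LYP-D3(BJ)/def2-SVP, B3LYP-D3(BJ)/def2-TZVP//B3LYP-D3(BJ)/def2-SVP raises the barrier, counted from the separated molecules, by 4.2 kcal/mol, both in electronic energy in the gas phase.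

Last comes the medium. For the polar solvent, going from the gas phase to the SMD (solvation model based on density) continuum model of acetonitrile at B3LYP-D3(BJ)/def2-SVP, in electronic energy, raises the barrier, counted from the separated molecules, by 1.3 kcal/mol. For the other solvent, going from the gas phase to the SMD (solvation model based on density) continuum model of toluene at B3LYP-D3(BJ)/def2-SVP, in electronic energy, raises the barrier, counted from the separated molecules, by 1.1 kcal/mol.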